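Notes to self on a pair of ring closures. Start from the drawings. The methyl member is `C[C:1](=[C:4]=O)[N:7]=[C:9]=O`, the amino member is `N[C:1](=[C:4]=O)[N:7]=[C:9]=O`. In both, C1 carries two cumulated units: a ketene through C4 and an isocyanate through N7, whose carbon is C9. The step is `C[C:1](=[C:4]=O)[N:7]=[C:9]=O>>C[c:1]1[c:4](=O)[c:9](=O)[n:7]1`: C9-C4 forms, and a four-membered ring with two adjacent carbonyl groups comes out. The reacting atoms C1, C4, C9 and N7 make a ring of four atoms at the transition state.

The one change is the group on C1, methyl against amino. C1 itself takes no part in the new bond. It is the direct neighbour of C4, one end of that bond, and it is two bonds away from C9, the other end, by way of N7.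

Questions to carry along. What does the swap do to the barrier? How long is C9-C4 at each saddle point? What charge sits on the two carbons that join? Where does the step end in energy?

Conventions for the energies: what follows is electronic energy at ωB97M-V/def2-TZVP on geometries from B3LYP-D3(BJ)/def2-SVP in the gas phase wherever nothing else is named, with each barrier counted from the minimum at the reactant end of the path. For the barrier, the calculation finds that going from the methyl member to the amino member lowers the barrier in electronic energy above the minimum at the reactant end of the path at ωB97M-V/def2-TZVP//B3LYP-D3(BJ)/def2-SVP in the gas phase by 16.6 kcal/mol, from 38.9 kcal/mol to 22.3 kcal/mol.

Now the two transition states, beginning with the one bond that forms. In the optimised saddle points, C9-C4 at the transition state of the methyl member, 2.12 Å, is shorter than that bond at the transition state of the amino member, 2.35 Å. On the position along the path, the transition state is early in both members.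

Next the charges; charges are IAO charges and bond orders are Wiberg bond orders in the IAO basis, at B3LYP-D3(BJ)/def2-SVP. C4 is the end of the new bond nearer to the varied group. There, the charge on C4 at the transition state of the amino member, 0.11 e, is more negative than that at the transition state of the methyl member, 0.24 e. C9 is the other end of the new bond, and here the charge on C9 at the transition state of the methyl member, 0.41 e, is more negative than that at the transition state of the amino member, 0.46 e.

Then the end of the step. For the products `Cc1nc(=O)c1=O` and `Nc1nc(=O)c1=O`, computed against their own reactants, the reaction energy in electronic energy between the minima at the two ends of the path at ωB97M-V/def2-TZVP//B3LYP-D3(BJ)/def2-SVP in the gas phase for the amino member, -13.2 kcal/mol, is lower than that for the methyl member, 4.8 kcal/mol.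

A check at the level of the geometries themselves. The methyl member has a 40.6 kcal/mol barrier in electronic energy above the minimum at the reactant end of the path at B3LYP-D3(BJ)/def2-SVP in the gas phase for the methyl member. The amino member has a 22.4 kcal/mol barrier in electronic energy above the minimum at the reactant end of the path at B3LYP-D3(BJ)/def2-SVP in the gas phase for the amino member.

Which C9-C4 distance at the transition state goes with which barrier in this pair?

In this pair the lower barrier in electronic energy above the minimum at the reactant end of the path at ωB97M-V/def2-TZVP//B3LYP-D3(BJ)/def2-SVP in the gas phase goes with the longer C9-C4 distance at the transition state.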